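`Cl/[CH:1]=[CH:5]\[CH:3]=[CH2:2].O=C/[CH:7]=[CH:6]/Cl`

Bonds that change in this step: C2-C7 forms and C1-C6 forms. Those are the only two new bonds, and nothing is cut outright. Alongside them, C2-C3 drops to a single bond, C5-C1 drops to a single bond, and C7-C6 drops to a single bond, while C3-C5 rises to a double bond.

The diene is `Cl/[CH:1]=[CH:5]\[CH:3]=[CH2:2]`, with chlorine on C1 and a plain methylene end at C2. The other partner is `O=C/[CH:7]=[CH:6]/Cl`: the aldehyde group sits on C7, chlorine on C6. Joining C2 to C7 and C1 to C6 gives `O=C[C@H:7]1[CH2:2][CH:3]=[CH:5][C@@H:1](Cl)[C@@H:6]1Cl`, a cyclohexene in which the two chlorine-bearing carbons, C1 and C6, are neighbours and the aldehyde carbon hangs off C7. Whole thing for reference: `Cl/[CH:1]=[CH:5]\[CH:3]=[CH2:2].O=C/[CH:7]=[CH:6]/Cl>>O=C[C@H:7]1[CH2:2][CH:3]=[CH:5][C@@H:1](Cl)[C@@H:6]1Cl`.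

At the saddle point the reacting atoms form a ring of six; the diene is s-cis and the approach is exo. All stationary points, meaning the saddle point and the minima on both sides, were optimised at B3LYP-D3(BJ)/def2-SVP in the gas phase. Every other level below is a single point on those structures.

Questions for myself. How high is the barrier at the geometry's own level? What does each of the other three levels say for the very same stationary points, and how wide is the spread a reader of a paper has to keep in mind?

Convention for the energies: what follows is electronic energy at B3LYP-D3(BJ)/def2-SVP in the gas phase wherever nothing else is named, with each barrier counted from the separated molecules. For the geometry's own level the result is a barrier of 18.7 kcal/mol in electronic energy above the separated molecules at B3LYP-D3(BJ)/def2-SVP in the gas phase. The other side of the step is a -45.5 kcal/mol reaction energy in electronic energy between the separate, relaxed molecules of the two sides at B3LYP-D3(BJ)/def2-SVP in the gas phase.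

Now the other levels, by name. Keeping the dispersion-corrected name and swapping the basis set, I get a barrier of 19.2 kcal/mol in electronic energy above the separated molecules at B3LYP-D3(BJ)/6-31G(d)//B3LYP-D3(BJ)/def2-SVP in the gas phase, with a -44.8 kcal/mol reaction energy in electronic energy between the separate, relaxed molecules of the two sides at B3LYP-D3(BJ)/6-31G(d)//B3LYP-D3(BJ)/def2-SVP in the gas phase. As a shift, going from B3LYP-D3(BJ)/def2-SVP to B3LYP-D3(BJ)/6-31G(d)//B3LYP-D3(BJ)/def2-SVP, in electronic energy in the gas phase, moves the barrier, counted from the separated molecules, by 0.5 kcal/mol, which counts as about the same.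

Next on my list is the name with the correction term left off, where the step has a barrier of 30.8 kcal/mol in electronic energy above the separated molecules at B3LYP/6-31G(d)//B3LYP-D3(BJ)/def2-SVP in the gas phase. Its companion is a -34.3 kcal/mol reaction energy in electronic energy between the separate, relaxed molecules of the two sides at B3LYP/6-31G(d)//B3LYP-D3(BJ)/def2-SVP in the gas phase. Against the starting level, going from B3LYP-D3(BJ)/def2-SVP to B3LYP/6-31G(d)//B3LYP-D3(BJ)/def2-SVP, in electronic energy in the gas phase, raises the barrier, counted from the separated molecules, by 12.1 kcal/mol.

The remaining level yields a barrier of 22.2 kcal/mol in electronic energy above the separated molecules at M06-2X/6-31G(d)//B3LYP-D3(BJ)/def2-SVP in the gas phase and a -50.2 kcal/mol reaction energy in electronic energy between the separate, relaxed molecules of the two sides at M06-2X/6-31G(d)//B3LYP-D3(BJ)/def2-SVP in the gas phase. For this one, going from B3LYP-D3(BJ)/def2-SVP to M06-2X/6-31G(d)//B3LYP-D3(BJ)/def2-SVP, in electronic energy in the gas phase, raises the barrier, counted from the separated molecules, by 3.6 kcal/mol.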